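`C=C[C:5]#[N+:8][O-:9].CN(c1ccccc1)[C:1]#[N:4]>>C=C[c:5]1[n:8][o:9][c:1](N(C)c2ccccc2)[n:4]1`

`C[C:5]#[N+:8][O-:9].CN(c1ccccc1)[C:1]#[N:4]>>CN(c1ccccc1)[c:1]1[o:9][n:8][c:5](C)[n:4]1`

Each of the two reactions drawn here, read from left to right, is a 1,3-dipolar cycloaddition of a nitrile oxide to a cyano group.

The vinyl member and the methyl member share one partner, `CN([C:1]#[N:4])c1ccccc1`, and one set of labelled reacting atoms. In this partner the cyano group, with C1 triple-bonded to N4, stands on a nitrogen that also bears a methyl group and a phenyl ring. The other partner in each reaction is a nitrile oxide, in which C5 is triple-bonded to N8, and N8, with a formal positive charge, is bonded to O9, with a formal negative charge.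

Two bonds form in each reaction: C5-N4 joins the carbon of the nitrile oxide to the nitrogen of the cyano group, and O9-C1 joins the oxygen of the nitrile oxide to the carbon of the cyano group. As drawn, no bond breaks. C5-N8 and N4-C1, triple in the reactants, stand in the product as ring bonds; N8-O9 also stays in the ring, and the formal charges on N8 and O9 are gone.

The one group that differs stands on C5: a vinyl group in the vinyl member, a methyl group in the methyl member. C5 gains a bond, C5-N4, so this group sits directly on a reacting atom.

Each product is an oxadiazole, a ring of five atoms running C5, N8, O9, C1, N4 and closing back to C5. C5 keeps its group, and C1 keeps the nitrogen with its methyl group and phenyl ring.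

The two barriers have the same kind of zero: the separated molecules; every barrier below is computed at B3LYP-D3(BJ)/def2-SVP in the gas phase; no structure is optimised anew for the other kind of energy: geometries and harmonic frequencies are those of B3LYP-D3(BJ)/def2-SVP; two barriers that lie 1.0 kcal/mol or less apart count as too close to call; a free energy here means 298.15 K and an ideal gas at 1 atm for every molecule; at the saddle point the two molecules move as one: of two molecules' translation and rotation only one molecule's is left, and the free energy counts that loss where the electronic energy does not.

In electronic energy the calculation gives 7.4 kcal/mol for the vinyl member and 8.6 kcal/mol for the methyl member, a gap of 1.2 kcal/mol with the vinyl member as the lower.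

The barriers in free energy are 20.8 kcal/mol for the vinyl member and 20.7 kcal/mol for the methyl member: the two lie 0.1 kcal/mol apart, too close to call.

The vinyl member's barrier moves by +13.4 kcal/mol from electronic energy to free energy, the methyl member's by +12.1 kcal/mol: the gap (the methyl member's barrier less the vinyl member's) goes from +1.2 kcal/mol to -0.1 kcal/mol and so moves by 1.3 kcal/mol.

Over 60 counted pairs, made of 45 reactions of this class, a barrier's move has a median size of 12.4 kcal/mol, a gap's move one of 0.7 kcal/mol, and eight of ten gaps move by no more than 1.2 kcal/mol; counted over the 44 pairs whose gap is called in electronic energy: the same order in free energy in 36, the other order in none, too close to call in 8; this pair is among those counted.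

When a further pair of the class is taken up, the gap in electronic energy carries over to free energy as it is, within 1.2 kcal/mol in eight cases of ten; a single barrier is another matter: its median move, 12.4 kcal/mol, is at least twice the gap's, 0.7 kcal/mol; what is counted is what the change of the kind of energy does to a pair's gap, not the error of the harmonic treatment.

With 1.3 kcal/mol, the move of this pair's gap lies beyond the allowance of 1.2 kcal/mol; and the order that is called in electronic energy cannot be called in free energy.

How often such an estimate holds was counted on some computed cases of the class; for further cases it may hold less often.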